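`COC(=O)[N-:4]/[N+:2](C)=[N:8]/C.C[Se][CH:9]=[CH2:5]`

Notes to self, the bonds to make: N8-C9 and N4-C5, in `COC(=O)[N-:4]/[N+:2](C)=[N:8]/C.C[Se][CH:9]=[CH2:5]>>COC(=O)[N:4]1[N:2](C)[N:8](C)[C@@H:9]([Se]C)[CH2:5]1`. The step drawn here, read from left to right, is a 1,3-dipolar cycloaddition of an azimine to an alkene. The azimine `C/[N:8]=[N+:2](\C)[N-:4]C(=O)OC` is an open chain of three nitrogens. N4 carries the formal minus charge and a methoxycarbonyl group; N2, the middle atom, carries the formal plus charge and a methyl group; N8 carries a methyl group and is drawn double-bonded to N2. The alkene `[CH2:5]=[CH:9][Se]C` is methyl vinyl selenide: C9 carries the methylseleno group and one hydrogen, and C5 is the methylene end. The pairing puts N8 on the selenium-bearing carbon and N4 on the methylene end. N8-N2 drops to a single bond, and so does C9-C5. The product `COC(=O)[N:4]1[CH2:5][C@H:9]([Se]C)[N:8](C)[N:2]1C` is a neutral five-membered ring of three nitrogens and two carbons, with both formal charges gone. C9 is a new stereocentre, drawn as one configuration, bearing N8, C5, selenium and hydrogen. In this class two molecules meet at the saddle point; its barriers here are measured from the separated molecules, at B3LYP-D3(BJ)/def2-SVP, gas phase, on that level's own geometries and harmonic frequencies. This step's numbers are for its endo transition state. Vibrations keep half a quantum each even at absolute zero: the zero-point energy; its change on the way to the saddle point goes into the barrier. This step's barrier goes from 5.3 kcal/mol in electronic energy to 6.5 kcal/mol with zero-point energy: by +1.2 kcal/mol. The class is counted over 198 steps: their median correction is +1.6 kcal/mol, and four in five of them fall between +1.2 kcal/mol and +2.0 kcal/mol; the step told here lies at the lower end of that range. To estimate a further step of this class, add 1.6 kcal/mol to its electronic barrier and expect to be within 0.4 kcal/mol, as for at least four in five counted steps. This step's own sum, 6.9 kcal/mol, misses the computed 6.5 kcal/mol by 0.4 kcal/mol: inside the margin. On the same geometries the more reliable ωB97M-V/def2-TZVP gives this step an electronic barrier of 12.9 kcal/mol.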